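`[BH3-:1][NH3+:6].FC(F)(F)/[N:3]=[CH:5]/c1ccccc1>>[BH2:1][NH2:6].FC(F)(F)[NH:3][CH2:5]c1ccccc1`

`[BH3-:1][NH3+:6].c1ccc(/[CH:5]=[N:3]/c2ncco2)cc1>>[BH2:1][NH2:6].c1ccc([CH2:5][NH:3]c2ncco2)cc1`

The two reactions shown share their class: either one, taken from left to right as drawn, is a transfer of two hydrogens from an amine borane to an imine.

The trifluoromethyl member and the oxazol-2-yl member have the same amine borane on the left-hand side, with B1 joined to N6, H1 on B1 and H6 on N6. Beside it stands an imine in each case, whose C5 carries a phenyl ring and one hydrogen and is double-bonded to N3. On the right-hand side of each reaction stand two molecules: one made of B1 and N6, with two hydrogens on each of these atoms, and a secondary amine, in which C5 is a methylene carbon bearing the phenyl ring and N3 bears one hydrogen. The right-hand side has two bonds that the left-hand side has not: H6-N3 and H1-C5. Two bonds of the left-hand side are gone: H6-N6 and B1-H1. C5-N3 drops to a single bond.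

The one group that is changed sits on N3. In the trifluoromethyl member it is bonded to N3 through its carbon, with the three fluorine atoms further off. In the oxazol-2-yl member it is a five-membered ring, bonded to N3 through the ring carbon that lies between the ring oxygen and the ring nitrogen, with the other ring atoms further off. On the left-hand side the group shares N3 with the double bond to C5. On the right-hand side it shares N3 with C5 and the former H6, in the molecule that holds neither B1 nor N6.

Reaction energies are ranked with their signs, the more negative being the lower, and not ranked at 1.0 kcal/mol or less apart; the four numbers rest on the structures optimised at B3LYP-D3(BJ)/def2-SVP, on which the harmonic frequencies are computed at the same level; either member's reaction energy is a difference between the separate, relaxed molecules of the two sides: right-hand side less left-hand side; only the kind of energy changes; level and medium stay B3LYP-D3(BJ)/def2-SVP and the gas phase; the conditions behind a free energy are an ideal gas at 1 atm for each molecule, and 298.15 K.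

The reaction energies in electronic energy are -27.8 kcal/mol (the trifluoromethyl member) and -27.1 kcal/mol (the oxazol-2-yl member): a difference of 0.7 kcal/mol, too close to call.

In free energy the reaction energy of the trifluoromethyl member is -27.0 kcal/mol and that of the oxazol-2-yl member -25.8 kcal/mol; the trifluoromethyl member's reaction energy is the lower of the two, by 1.2 kcal/mol.

Subtracting the trifluoromethyl member's reaction energy from the oxazol-2-yl member's gives the energy of a formal exchange: the oxazol-2-yl member's reaction forwards, the trifluoromethyl member's backwards.

From electronic energy to free energy, +0.8 kcal/mol is the shift of the trifluoromethyl member's reaction energy and +1.3 kcal/mol that of the oxazol-2-yl member's; with its sign, the difference is +0.7 kcal/mol before and +1.2 kcal/mol after the change, 0.5 kcal/mol apart.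

Within the class (151 counted pairs from 125 reactions), the median sizes are 2.0 kcal/mol for the shift of a reaction energy and 0.4 kcal/mol for the change of a difference; in eight pairs out of ten the change stays at 0.8 kcal/mol or less; a lower member can be named in electronic energy in 95 pairs: in free energy the same member is lower in 83, the other in none, and the call is too close in 12; the pairs counted for the class include this pair.

For a pair of the class that was not counted, take the difference in free energy to be its value in electronic energy: within 0.8 kcal/mol of that value eight times out of ten; in 83 of the 95 ranked pairs the lower member stays the same; a difference changes by 0.4 kcal/mol in the median, a reaction energy on its own shifts by 2.0 kcal/mol: at least twice as much; the counts compare one setting with the other and give no verdict on the harmonic treatment.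

The rule, applied to this pair, misses by 0.5 kcal/mol, within the 0.8 kcal/mol allowed; and a ranking is possible in free energy (the trifluoromethyl member lower) but not in electronic energy.

How often such an estimate holds was counted on some computed cases of the class; for further cases it may hold less often.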